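I begin with what the forecaster had in hand. It saw the structures, the bonds that change, the level, the medium and what was asked. It saw no number of the calculation: no energy, no distance. I take the same seat and start from the drawing.

The step as drawn is `C[C@H]1[C@H]([N+](=O)[O-])[C@@H:9]2[CH:2]=[N:4][C@H:3]1[N:6]=[N:7]2>>C[C@H]1[C@H]([N+](=O)[O-])[CH:9]=[CH:2][N:4]=[CH:3]1.[N:7]#[N:6]`.

The step drawn here, read from left to right, is a retro-Diels-Alder loss of dinitrogen from the bridged adduct of an azine and an alkene or allene.

I read the reactant atom by atom. It is a bicyclic skeleton with two bridgehead carbons, C9 and C3. Three bridges join them. One bridge is the azo unit, with N6 double-bonded to N7. One is the imine unit, with C2 double-bonded to N4. The third is a pair of saturated carbons, one bearing the nitro group and one bearing the methyl group. The nitro carbon is bonded to C9. The methyl carbon is bonded to C3.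

Two bonds must break: C9-N7 and N6-C3. N6 and N7 leave as dinitrogen, and N7-N6 rises to a triple bond. What stays is a six-membered ring. In that ring C9-C2 rises to a double bond, C3-N4 rises to a double bond, and N4-C2 drops to a single bond.

That much anyone can read. Now I retell the forecaster's reasoning.

The forecaster reasoned that C9-N7 and N6-C3 would break together in one movement. The forecaster reasoned that the step would be strongly exergonic because a very stable molecule of dinitrogen would form. It concluded that the transition state should be early. It expected both bonds to be stretched there but still far from cleaved. The forecaster reasoned that the nitro group next to C9 would weaken C9-N7 a little. C9-N7 should then be the longer of the two at the transition state. The forecaster argued that the imine unit would lower the barrier through conjugation felt early. It also reasoned that two carbon-nitrogen bonds would still have to break synchronously, and that this would keep a barrier in place. It then guessed a figure for the barrier and one for each bond.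

I turn to the calculation. I commit to an order of questions: the path, the distances, the bonding, the energy.

The path has a single stage. I go straight to its saddle point. The calculation gives it a single imaginary frequency of 491i cm-1.

Distances now. I take C9-N7 and write down its two values. The path opens with a C9-N7 distance of 1.52 Å at the reactant end of the path. Next comes a C9-N7 distance of 1.87 Å at the transition state. The forecast of 2.02 Å for C9-N7 proved 0.15 Å too long, which counts as a hit.

I do the same for the other bond. The path opens with an N6-C3 distance of 1.51 Å at the reactant end of the path. The optimised saddle point has an N6-C3 distance of 1.76 Å at the transition state. The forecast of 1.95 Å for N6-C3 proved 0.19 Å too long.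

Distances are done. For the next numbers, by bond order is meant the Wiberg bond order in the IAO basis, by charge the IAO charge, at B3LYP-D3(BJ)/def2-SVP.

I start with the two bonds that break. The saddle point carries a C9-N7 bond order of 0.56 at the transition state and an N6-C3 bond order of 0.62. I go on to the atoms of the ring. Here the calculation has a C9-C2 bond order of 1.24, a C3-N4 bond order of 1.24 and an N4-C2 bond order of 1.61. The departing nitrogen pair carries an N7-N6 bond order of 2.33.

How far has each breaking bond come? C9-N7 has made 40% of its change in bond order. N6-C3 has made 34% of its change in bond order. On average the two breaking bonds stand at 37% of their change in bond order, and the calculation has a synchronicity of 0.92 at the transition state.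

How does the imaginary mode divide the motion? Of the stretching of the two breaking bonds in the imaginary mode, C9-N7 makes up 53%, and of the stretching of the two breaking bonds in the imaginary mode, N6-C3 makes up 47%.

Where the transition state stands on the path is the question I can now close: the blind forecast that the transition state would be early holds: this is an early transition state.

Energy is what remains. Unless something else is named, an energy here is a free energy (low modes after Grimme, 1 atm) at B3LYP-D3(BJ)/def2-TZVP on geometries from B3LYP-D3(BJ)/def2-SVP in the gas phase and a barrier is counted from the reactant at its lowest located minimum.

For the whole step I write down a reaction energy of -52.5 kcal/mol between the separate, relaxed molecules of the two sides, in free energy (low modes after Grimme, 1 atm) at B3LYP-D3(BJ)/def2-TZVP//B3LYP-D3(BJ)/def2-SVP in the gas phase.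

One question is left, and I have held it back on purpose. How high is the saddle point? The climb comes out as a barrier of 3.4 kcal/mol above the reactant at its lowest located minimum, in free energy (low modes after Grimme, 1 atm) at B3LYP-D3(BJ)/def2-TZVP//B3LYP-D3(BJ)/def2-SVP in the gas phase. The blind forecast of 25.0 kcal/mol for the barrier in free energy (low modes after Grimme, 1 atm) above the reactant at its lowest located minimum at B3LYP-D3(BJ)/def2-TZVP//B3LYP-D3(BJ)/def2-SVP in the gas phase proved 21.6 kcal/mol too high.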